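Which bonds have to be made and broken in `CC[N+:3](=[CH2:1])[O-:9].C[N:7]=[CH2:4]>>CC[N:3]1[CH2:1][N:7](C)[CH2:4][O:9]1`? Two bonds have to be made, C1-N7 and O9-C4, and no bond breaks outright.

The step drawn here, read from left to right, is a 1,3-dipolar cycloaddition of a nitrone to an imine.

What does the nitrone bring to the step? It brings three atoms in a row. C1 is a methylene end, doubly bonded to N3. N3 bears the ethyl group and the formal positive charge. O9 is singly bonded to N3 and bears the formal negative charge.

What does the imine bring? It brings two atoms, N7 and C4, joined by a double bond. N7 bears a methyl group. C4 is a methylene end as well, with two hydrogens and no other substituent.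

Which atom meets which? C1 of the nitrone bonds to N7 of the imine, and O9 of the nitrone bonds to C4 of the imine. C1 and O9 are linked through N3, and N7 is bonded to C4, so the two new bonds close a ring.

What becomes of the two double bonds? C1-N3 drops to a single bond, and N7-C4 drops to a single bond. The ethyl group and the methyl group stay where they are, and no atom leaves.

What is new in the product? It has a ring of five atoms, running N3, C1, N7, C4, O9, with single bonds all the way round. It carries no formal charges. C1 now stands between the two nitrogens, and C4 stands between N7 and O9. N3 keeps its ethyl group, and N7 keeps its methyl group.

The geometries come from B3LYP-D3(BJ)/def2-SVP; the barriers, electronic energies in the gas phase, count from the separated molecules. The path computed for this step runs through the exo saddle point, though the endo one is lower in energy. The barrier of this step: 16.6 kcal/mol at B3LYP/def2-SVP; 10.6 kcal/mol at B3LYP-D3(BJ)/def2-SVP; the move, -6.0 kcal/mol. Its class, 56 steps computed alike, has a median of -8.0 kcal/mol for that change, with eight of ten from -9.1 kcal/mol to -6.7 kcal/mol: this step lies over the upper end of that span. A next step of this class computed alike: its barrier at B3LYP/def2-SVP plus the class's median, give or take 1.3 kcal/mol, is what to expect at B3LYP-D3(BJ)/def2-SVP: it held in eight of ten or more of these steps. For this step the sum is 8.6 kcal/mol and the barrier at B3LYP-D3(BJ)/def2-SVP 10.6 kcal/mol: 2.0 kcal/mol apart, outside the allowance; taken as it is, the barrier at B3LYP/def2-SVP misses that at B3LYP-D3(BJ)/def2-SVP by 6.0 kcal/mol; this step is itself among the 56 steps counted.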